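`C/[N:6]=[CH:8]/[CH:1]=[N+:9]=[N-:2]`

N6-N2 is the one bond that has to be made. As drawn, nothing has to break: C8-C1, N6-C8, C1-N9 and N9-N2 stay in place and change in order. The product, `Cn1ccnn1`, has a five-membered ring. The hydrogen member starts from `C/[N:6]=[CH:8]/[CH:1]=[N+:9]=[N-:2]`. The methoxycarbonyloxy member starts from `COC(=O)O[C:1](/[CH:8]=[N:6]/C)=[N+:9]=[N-:2]`, with that group on C1 in place of the hydrogen, and nothing else differs. What has to be known about the position? C1 gains no new neighbour in this step. It stands at one end of C8-C1 and is joined to N9, and N9 is the neighbour of N2, where the new bond arrives.

Two questions are open. Does a group at this position touch the barrier at all, and in which direction? And what happens at the N6-N2 contact? For the energies, what follows is electronic energy at ωB97M-V/def2-TZVP on geometries from B3LYP-D3(BJ)/def2-SVP in the gas phase wherever nothing else is named, with each barrier counted from the reactant at its lowest located minimum. In the calculation, going from the hydrogen member to the methoxycarbonyloxy member lowers the barrier in electronic energy above the reactant at its lowest located minimum at ωB97M-V/def2-TZVP//B3LYP-D3(BJ)/def2-SVP in the gas phase by 1.7 kcal/mol, from 9.7 kcal/mol to 8.0 kcal/mol.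

A barrier alone leaves the structure of the saddle point open, and each member's has to be looked at. The bond to ask about is N6-N2, the one that forms. How long is it there? In the optimised structures, N6-N2 at the transition state of the hydrogen member, 2.27 Å, is shorter than that bond at the transition state of the methoxycarbonyloxy member, 2.39 Å.

A distance is one measure of a bond and its order another; bond orders are Wiberg bond orders in the IAO basis, at B3LYP-D3(BJ)/def2-SVP. How much of its way to the product has N6-N2 covered? The share of its change in bond order that N6-N2 has made at the transition state of the hydrogen member, 21%, and that at the transition state of the methoxycarbonyloxy member, 17%, are about the same. And where on the path do these saddle points stand? The transition state is early in both members.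

The end of the step still needs its own number. Between the two sides of the step, the reaction energy in electronic energy between the separate, relaxed molecules of the two sides at ωB97M-V/def2-TZVP//B3LYP-D3(BJ)/def2-SVP in the gas phase for the hydrogen member, -26.6 kcal/mol, is higher than that for the methoxycarbonyloxy member, -35.1 kcal/mol. One more check remains, on the method behind the barriers: the barrier in electronic energy above the reactant at its lowest located minimum at B3LYP-D3(BJ)/def2-SVP in the gas phase for the hydrogen member, 7.9 kcal/mol, is higher than that for the methoxycarbonyloxy member, 6.1 kcal/mol.

Does the barrier go along with the N6-N2 distance at the transition state?

In this pair the lower barrier in electronic energy above the reactant at its lowest located minimum at ωB97M-V/def2-TZVP//B3LYP-D3(BJ)/def2-SVP in the gas phase goes with the longer N6-N2 distance at the transition state.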